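I start with what is drawn: `N#CC[C:2](CC#N)=[S+:4][O-:3].C[C:5]#[C:1]CC#N>>C[C:5]1=[C:1](CC#N)[C:2](CC#N)(CC#N)[S:4][O:3]1`. C2 carries two cyanomethyl groups and is double-bonded to S4. S4 bears a formal positive charge, and O3, bonded to S4, bears a formal negative charge. In the other molecule, C1 and C5 are joined by a triple bond. C5 carries a methyl group and C1 carries a cyanomethyl group. As drawn, from left to right, this step is a 1,3-dipolar cycloaddition of a sulfine (a thiocarbonyl oxide) to an alkyne. Two bonds form: C2-C1 and O3-C5. C2-S4 drops to a single bond, and C1-C5 drops to a double bond. The product ring holds five atoms: C5, C1, C2, S4 and O3.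

So I have one saddle point to deal with. How high is its barrier? What happens to that number when I change the kind of energy? What happens when I keep the geometries and change the level?

I fix the convention now: unless the sentence names something else, read every energy as electronic energy at ωB97M-V/def2-TZVP on geometries from B3LYP-D3(BJ)/def2-SVP in the gas phase and every barrier as measured from the separated molecules. On that footing, the calculation gives a 20.3 kcal/mol barrier in electronic energy above the separated molecules at ωB97M-V/def2-TZVP//B3LYP-D3(BJ)/def2-SVP in the gas phase.

I go through the kinds of energy one at a time. Zero-point energy comes first, and I note a 21.5 kcal/mol barrier in electronic energy with zero-point energy above the separated molecules at ωB97M-V/def2-TZVP//B3LYP-D3(BJ)/def2-SVP in the gas phase. Enthalpy is next, with a 20.7 kcal/mol barrier in enthalpy above the separated molecules at ωB97M-V/def2-TZVP//B3LYP-D3(BJ)/def2-SVP in the gas phase. For free energy, I write down a 36.8 kcal/mol barrier in free energy (harmonic, 1 atm) above the separated molecules at ωB97M-V/def2-TZVP//B3LYP-D3(BJ)/def2-SVP in the gas phase. Treating the low modes separately, I get a 36.5 kcal/mol barrier in free energy (low modes after Grimme, 1 atm) above the separated molecules at ωB97M-V/def2-TZVP//B3LYP-D3(BJ)/def2-SVP in the gas phase.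

Now the standard state. A standard state is the reference concentration to which every species is referred when a free energy is stated, and the molar one counts each dissolved species at unit molarity. On that basis the harmonic treatment has a 34.9 kcal/mol barrier in free energy (harmonic, 1 M) above the separated molecules at ωB97M-V/def2-TZVP//B3LYP-D3(BJ)/def2-SVP in the gas phase. The treatment with the low modes has a 34.6 kcal/mol barrier in free energy (low modes after Grimme, 1 M) above the separated molecules at ωB97M-V/def2-TZVP//B3LYP-D3(BJ)/def2-SVP in the gas phase.

Next I turn to the levels, with the geometries held. Keeping the structures of the saddle point and of the minima on both sides as B3LYP-D3(BJ)/def2-SVP gave them, the barrier in electronic energy above the separated molecules in the gas phase is 9.6 kcal/mol at B3LYP-D3(BJ)/def2-SVP, 21.1 kcal/mol at M06-2X/def2-TZVP, 17.5 kcal/mol at PBE0-D3(BJ)/def2-TZVP, 17.4 kcal/mol at ωB97X-D/6-311+G(d,p) and 20.3 kcal/mol at ωB97M-V/def2-TZVP. I take the shifts one by one. Going from B3LYP-D3(BJ)/def2-SVP to M06-2X/def2-TZVP//B3LYP-D3(BJ)/def2-SVP, in electronic energy in the gas phase, raises the barrier, counted from the separated molecules, by 11.5 kcal/mol. Going from B3LYP-D3(BJ)/def2-SVP to PBE0-D3(BJ)/def2-TZVP//B3LYP-D3(BJ)/def2-SVP, in electronic energy in the gas phase, raises the barrier, counted from the separated molecules, by 7.9 kcal/mol. Going from B3LYP-D3(BJ)/def2-SVP to ωB97X-D/6-311+G(d,p)//B3LYP-D3(BJ)/def2-SVP, in electronic energy in the gas phase, raises the barrier, counted from the separated molecules, by 7.8 kcal/mol.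

Last, I look at where the step leads. The path shows a reaction energy that comes to -50.7 kcal/mol in electronic energy between the minima at the two ends of the path at B3LYP-D3(BJ)/def2-SVP in the gas phase. The step has a reaction energy that comes to -43.5 kcal/mol in electronic energy between the minima at the two ends of the path at ωB97M-V/def2-TZVP//B3LYP-D3(BJ)/def2-SVP in the gas phase.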